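`N[N:9]([C:1](=O)O)[CH3:8]`

Bonds to make and break here: C1-H8, C8-H8 and N9-C1, in this reaction as drawn: `N[N:9]([C:1](=O)O)[CH3:8]>>N[N:9]=[CH2:8].O=[CH:1]O`. The bonds that change in this step: a carbon-hydrogen bond forms, a carbon-hydrogen bond breaks, a carbon-nitrogen bond breaks and a carbon-nitrogen single bond becomes a double bond; the members of its class, steps that start from one molecule, drawn from two public data sets and recomputed here, share this pattern. The sorting looks at the changing bonds and at which of them share an atom, at nothing beyond in the molecule; the members hold up to 10 non-hydrogen atoms.

Start from the reactant, one small molecule, a carbamic acid. Everything centres on N9, a nitrogen with three neighbours: an amino group, the methyl carbon C8 and the carboxyl carbon C1. Besides N9, C1 bears a carbonyl oxygen and a hydroxyl group. C8 bears three hydrogens, and H8 is one of them. Note the connection through the drawn bonds: H8 reaches C1 only by way of C8 and N9. At the saddle point the reacting atoms H8, C8, N9 and C1 form a ring of four atoms. C8-H8 breaks and N9-C1 breaks, and the one molecule ends as two. In the formic acid product C1-H8 forms: C1 bears the former H8 where it bore N9. In the formaldehyde hydrazone product C8-N9 rises to a double bond: C8 is a methylene end with two hydrogens, and N9 bears only C8 and the amino group.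

One level throughout, B3LYP-D3(BJ)/def2-SVP, gas phase, geometries and harmonic frequencies included; in this class one molecule passes through the saddle point; each barrier is taken from the minimum at the reactant end of the path. To the electronic barrier is added the change in zero-point energy, the energy that a molecule's vibrations keep even at absolute zero. This step's barrier: 95.6 kcal/mol in electronic energy, 91.7 kcal/mol with zero-point energy; the correction is -3.9 kcal/mol. In the 83 steps counted for this class the median correction is -4.1 kcal/mol, four in five from -5.1 kcal/mol to -3.6 kcal/mol; this step's correction lies inside that range. For a further step of the class: its electronic barrier less 4.1 kcal/mol, margin 1.0 kcal/mol: enough in at least four of five counted steps. Checked on this step itself: 91.5 kcal/mol from the rule, 91.7 kcal/mol from the calculation, a distance of 0.2 kcal/mol, inside the margin.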